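`C[C:6](C)(Br)[C:4](=O)[N:9]=[N+:2]=[N-:5]>>C[C:6](C)(Br)[N:9]=[C:4]=O.[N:2]#[N:5]`

`C[Si](C)(C)O[C:6](C)(C)[C:4](=O)[N:9]=[N+:2]=[N-:5]>>C[Si](C)(C)O[C:6](C)(C)[N:9]=[C:4]=O.[N:2]#[N:5]`

The pair shown is made of two reactions of a single class: each time, from left to right as drawn, a Curtius rearrangement.

The bromo member and the trimethylsiloxy member share one reacting framework. On each left-hand side, C6 carries two methyl groups and is bonded to the carbonyl carbon C4; C4 is in turn bonded to the azide chain N9, N2 and N5, drawn with a positive formal charge on N2 and a negative one on N5. Each right-hand side holds two separate molecules: an isocyanate, in which N9 is bonded to both C6 and C4, and dinitrogen, made of N2 and N5 and free of formal charges. In both reactions C6-N9 forms, C6-C4 breaks and N9-N2 breaks. C4-N9 rises to a double bond, and N2-N5 rises to a triple bond. The group that is changed is the third substituent on C6: a bromine atom in the bromo member, and a trimethylsiloxy group, bonded through its oxygen, in the trimethylsiloxy member. On the left-hand side this group stands on C6, an atom whose bonds change, with C4 as the neighbouring carbon. On the right-hand side it stands on the same atom, now bonded to N9.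

Reaction energies are ranked with their signs, the more negative being the lower, and not ranked at 1.0 kcal/mol or less apart; neither the kind of energy nor the medium changes: each number is an electronic reaction energy in the gas phase; the same structures, those optimised at B3LYP-D3(BJ)/def2-SVP, are used at both levels; one definition serves both members: right-hand side less left-hand side, taken between the separate, relaxed molecules of the two sides.

Taken at M06-2X/def2-TZVP, the reaction energy is -54.9 kcal/mol in the bromo member's case and -57.9 kcal/mol in the trimethylsiloxy member's; the difference comes to 3.0 kcal/mol, and the lower value belongs to the trimethylsiloxy member.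

At ωB97M-V/def2-TZVP the reaction energy of the bromo member is -55.5 kcal/mol and that of the trimethylsiloxy member -58.6 kcal/mol; the trimethylsiloxy member's reaction energy is the lower of the two, by 3.1 kcal/mol.

Subtracting the bromo member's reaction energy from the trimethylsiloxy member's gives the energy of a formal exchange: the trimethylsiloxy member's reaction forwards, the bromo member's backwards.

The shifts from M06-2X/def2-TZVP to ωB97M-V/def2-TZVP are -0.6 kcal/mol (the bromo member) and -0.7 kcal/mol (the trimethylsiloxy member); with its sign, the difference is -3.0 kcal/mol before and -3.1 kcal/mol after the change, 0.1 kcal/mol apart.

The count for this class covers 297 pairs built from 203 reactions: one reaction energy shifts by 0.2 kcal/mol and a pair's difference by 0.1 kcal/mol (median sizes); in eight pairs out of ten the difference changes by 0.3 kcal/mol at most; a lower member can be named at M06-2X/def2-TZVP in 143 pairs: at ωB97M-V/def2-TZVP the same member is lower in 138, the other in none, and the call is too close in 5; this pair was itself counted for the class.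

If a further pair from the class is to be judged, the difference at ωB97M-V/def2-TZVP can be put equal to the one at M06-2X/def2-TZVP, a rule that is off by 0.3 kcal/mol or less eight times out of ten; of the 143 ranked pairs the ranking survives in 138; single reaction energies are shifted at least twice as much, 0.2 kcal/mol against 0.1 kcal/mol in the median; the 0.3 kcal/mol reflects how the differences scatter, not how accurate either level is.

The rule, applied to this pair, misses by 0.1 kcal/mol, within the 0.3 kcal/mol allowed; and the trimethylsiloxy member keeps the lower reaction energy from M06-2X/def2-TZVP to ωB97M-V/def2-TZVP.

How often such an estimate holds was counted on some computed cases of the class; for further cases it may hold less often.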